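`O=[c:4]1[o:7][c:5](-c2cccc(C3CC3)c2)[n:8][s:9]1`

I read a ring like this the way I read any starting material: what hangs on the atoms that are going to move? The ring has five atoms. C4 carries the exocyclic carbonyl oxygen and is bonded to O7 and S9. C5 carries the aryl group, a benzene ring with a cyclopropyl group in the meta position, and is bonded to O7 and N8. N8 and S9 are bonded to each other, and that closes the ring. So the carbonyl carbon has an oxygen on one side and a sulfur on the other, and the aryl group sits on the carbon that shares that oxygen.

The reaction as drawn is `O=[c:4]1[o:7][c:5](-c2cccc(C3CC3)c2)[n:8][s:9]1>>O=[C:4]=[O:7].c1cc(C2CC2)cc([C:5]#[N+:8][S-:9])c1`.

As drawn, from left to right, this step is a loss of carbon dioxide from a 1,3,4-oxathiazol-2-one to a nitrile sulfide.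

Reading the two sides against each other gives the bookkeeping. C5-O7 breaks and S9-C4 breaks. C4 leaves with both its oxygens as carbon dioxide, so C4-O7 rises to a double bond. C5, N8 and S9 stay joined, with the aryl group still on C5. In the drawn nitrile sulfide, C5 and N8 share a triple bond, with a formal plus charge on N8 and a formal minus charge on S9.

What should happen to a ring like this? The forecaster reasoned that no intermediate would be plausible between the ring and the two fragments, so one transition state should carry the whole change in one stage. The two breaking bonds were not expected to behave alike. The forecaster thought that S9-C4 would be long and weak, and that stretching it would cost little. It reasoned that the lone pairs on O7 would spread into the carbonyl at C4 and into the bond from C5 to N8, which would make C5-O7 the stiffer bond. So S9-C4 should run ahead and C5-O7 should come along behind it. The forecaster assumed that carbon dioxide would be a very stable fragment and that the nitrile sulfide would be a high-energy one. It concluded that the two would roughly balance in energy, which should put the transition state in the centre of the path. The forecaster reasoned that a ring cleavage like this should need heat, and it judged the barrier from that.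

Now the path itself, starting from the ring. Unless something else is named, an energy here is an electronic energy at B3LYP-D3(BJ)/def2-SVP in the gas phase, and a barrier is counted from the minimum at the reactant end of the path. The bond orders are of Wiberg's kind, in the IAO basis and the charges are IAO charges.

Two ring bonds are worth watching all the way, C5-O7 and S9-C4. At the first point to look at, check how long each one is and what bond order it carries. 1% into the stretch of the path in which the bonds change, the electronic energy at B3LYP-D3(BJ)/def2-SVP in the gas phase stands at 6.0 kcal/mol above the minimum at the reactant end of the path; C5-O7 is 1.46 Å long (bond order 0.96), S9-C4 is 1.84 Å long (0.98).

Where along the path does the top of the climb sit? The transition state lies at 47% of the stretch of the path in which the bonds change. What do the same two bonds look like up there? 47% into the stretch of the path in which the bonds change, the electronic energy at B3LYP-D3(BJ)/def2-SVP in the gas phase stands at 33.3 kcal/mol above the minimum at the reactant end of the path; C5-O7 is 2.06 Å long (bond order 0.27), S9-C4 is 2.18 Å long (0.53).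

The climb to that saddle point comes out as a barrier of 33.3 kcal/mol in electronic energy above the minimum at the reactant end of the path at B3LYP-D3(BJ)/def2-SVP in the gas phase. Beside it stands a barrier of 40.7 kcal/mol in electronic energy above the minimum at the reactant end of the path at ωB97M-V/def2-TZVP//B3LYP-D3(BJ)/def2-SVP in the gas phase. On the height of the climb, the blind forecast of 32.0 kcal/mol for the barrier in electronic energy above the minimum at the reactant end of the path at B3LYP-D3(BJ)/def2-SVP in the gas phase was 1.3 kcal/mol too low, which counts as a hit. Now the position of the saddle point. The blind forecast that the transition state would be central does not hold: judged by how far the bond changes have come, the transition state is late.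

Do C5-O7 and S9-C4 change together or one after the other? At the transition state, S9-C4 is less advanced than C5-O7. Over the whole stretch, C5-O7 reaches half of its change at 31% of the stretch of the path in which the bonds change, and then S9-C4 reaches half of its change at 48% of that stretch. The blind forecast that S9-C4 would change before C5-O7 along the path does not hold: along the path C5-O7 changes before S9-C4.

Move on past the saddle point and look again at the same two ring bonds. 51% into the stretch of the path in which the bonds change, the electronic energy at B3LYP-D3(BJ)/def2-SVP in the gas phase stands at 33.1 kcal/mol above the minimum at the reactant end of the path; C5-O7 is 2.10 Å long (bond order 0.22), S9-C4 is 2.21 Å long (0.49). The point at 51% of that stretch is not the path's end: its energy stands 25.0 kcal/mol above the minimum at the product end of the path. The whole step comes out with a reaction energy of 8.1 kcal/mol in electronic energy between the minima at the two ends of the path at B3LYP-D3(BJ)/def2-SVP in the gas phase. At this level, the step lies uphill of the rough balance in energy that the forecaster expected. The blind forecast that the path would run in one stage holds: the path has a single stage.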